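Let us start from what is on the board: `CO[C:5]1=[C:4](C(=O)N(C)C)[C@@H:2]2CC[C@H:8]1[C:1]2=[O:3]>>CO[C:5]1=[CH:8]CC[CH:2]=[C:4]1C(=O)N(C)C.[C-:1]#[O+:3]`. The left side is a bridged ketone. The carbonyl carbon C1 carries O3 and is bonded to two ring carbons, C2 and C8, and each of those two carries one hydrogen. C2 is bonded to C4, and C8 to C5. C4 and C5 share the one carbon-carbon double bond of the ring system. C5 carries a methoxy group and C4 a dimethylamide group, so each group stands on a carbon next to one of the two atoms bonded to C1. Two methylene carbons link C2 and C8 on the other side.

Now we read the right side. C1 and O3 stand alone there as carbon monoxide, and C2, C4, C5 and C8 make up the diene, with the methoxy group still on C5 and the dimethylamide group still on C4. Two bonds break, C2-C1 and C8-C1. C2-C4 rises to a double bond, C5-C8 rises to a double bond, C1-O3 rises to a triple bond, and C4-C5 drops to a single bond. As drawn, from left to right, this step is a cheletropic loss of carbon monoxide from a cyclic ketone to a diene.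

We now follow the step along its path, from the ketone to the diene and carbon monoxide. Ahead of any height, we fix our ground rules. Here the level is B3LYP-D3(BJ)/def2-SVP in the gas phase, energies are told in electronic energy and a barrier is measured from the minimum at the reactant end of the path, save where something else is named. For the bonds, the bond orders are of Wiberg's kind, in the IAO basis. The path runs in one stage.

Let us keep our eyes on C1 and on its two bonds, C2-C1 and C8-C1, the two that break in this step. 3% of the way along the stretch of the path in which the bonds change, the electronic energy at B3LYP-D3(BJ)/def2-SVP in the gas phase lies 9.0 kcal/mol above the minimum at the reactant end of the path; C2-C1 measures 1.55 Å (bond order 0.91), C8-C1 measures 1.70 Å (0.80).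

Where on the way does the transition state stand? 53% of the stretch of the path in which the bonds change lies before the transition state. Judged by how far the bond changes have come at the transition state, 58% on average (under 40% early, over 60% late), the transition state is central; the per cent of the stretch says where it lies on the way, which is another measure.

And how high is that saddle point above the ketone? The climb comes out as a barrier of 32.7 kcal/mol above the minimum at the reactant end of the path, in electronic energy at B3LYP-D3(BJ)/def2-SVP in the gas phase. Beside that figure we set a barrier of 35.6 kcal/mol above the minimum at the reactant end of the path, in electronic energy at ωB97M-V/def2-TZVP//B3LYP-D3(BJ)/def2-SVP in the gas phase.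

Back to the board, and to C1 with its two bonds, C2-C1 and C8-C1. 49% of the way along the stretch of the path in which the bonds change, the electronic energy at B3LYP-D3(BJ)/def2-SVP in the gas phase lies 32.4 kcal/mol above the minimum at the reactant end of the path; C2-C1 measures 1.91 Å (bond order 0.52), C8-C1 measures 2.25 Å (0.33). The point at 49% of that stretch is not the path's end: its energy stands 26.9 kcal/mol above the minimum at the product end of the path. For the whole step the calculation gives a reaction energy of 5.5 kcal/mol between the minima at the two ends of the path, in electronic energy at B3LYP-D3(BJ)/def2-SVP in the gas phase.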